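Let us put the reaction on the board and read it before we touch a number. The phenyl case can serve as our template: `[N-:4]=[N+:1]=[O:2].O=C(Oc1ccccc1)[CH:8]=[CH2:5]>>O=C(Oc1ccccc1)[C@H:8]1[N:4]=[N:1][O:2][CH2:5]1`. One reactant is always nitrous oxide, `[N-:4]=[N+:1]=[O:2]`, with N4 at its nitrogen end, N1 in the middle and O2 at its oxygen end. The other reactant is an acrylate ester. C8 carries the ester group and one hydrogen, and C5 is the methylene end of the double bond. The ester carbonyl therefore sits directly on one reacting carbon, while the other reacting carbon bears only hydrogens.

Two bonds form in every member: O2-C5 and N4-C8. O2-N1 drops to a single bond, and so does C5-C8. The atoms C8, N4, N1, O2 and C5 make up a ring of five.

What varies lies beyond the carbonyl. Counting outward from C8, we pass the carbonyl carbon, then the ester oxygen, and then reach the varied group. The phenyl ester, `C=CC(=O)Oc1ccccc1`, has a ring carbon bonded directly to that oxygen. The cyanomethyl ester, `C=CC(=O)OCC#N`, has a methylene there with a cyano group on it. The isopropyl ester, `C=CC(=O)OC(C)C`, has a carbon bearing two methyl groups. The allyl ester, `C=CCOC(=O)C=C`, and the benzyl ester, `C=CC(=O)OCc1ccccc1`, again have a methylene on the oxygen, carrying a carbon-carbon double bond in one and a phenyl ring in the other. We can sort the members by that attached atom: a ring carbon in one, a methylene in three, a branched carbon in one.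

What should we look for, with only these drawings in hand? The forecaster reasoned that nitrous oxide would donate electron density toward the alkene. A better acceptor should then have a lower barrier. The forecaster expected that the cyano group would pull density through the methylene and leave the cyanomethyl ester with the lowest barrier. The phenyl ester should come next, its ring competing for the oxygen lone pair. Benzyl and allyl would be ordinary primary esters, and the forecaster judged that benzyl would withdraw a shade more and should have the barrier below allyl. The isopropyl group should release the most density into the carbonyl, and that ester should have the highest barrier.

Now we turn to the calculation, where the level is ωB97M-V/def2-TZVP//B3LYP-D3(BJ)/def2-SVP in the gas phase and the energies are given in electronic energy, unless something else is named; a barrier is counted from the separated molecules. As to the ordering of the five barriers, the blind forecast that the barriers would rise in the order the cyanomethyl member, the phenyl member, the benzyl member, the allyl member and the isopropyl member stays open: the calculation does not settle it: in rising order of the barrier in electronic energy above the separated molecules at ωB97M-V/def2-TZVP//B3LYP-D3(BJ)/def2-SVP in the gas phase: the phenyl member, 26.7 kcal/mol, and the allyl member, 27.2 kcal/mol, and the isopropyl member, 27.3 kcal/mol, and the cyanomethyl member, 27.6 kcal/mol, and the benzyl member, 27.7 kcal/mol, about the same. Across the series we are looking at a range of 1.1 kcal/mol between the lowest and the highest value of the barrier in electronic energy above the separated molecules at ωB97M-V/def2-TZVP//B3LYP-D3(BJ)/def2-SVP in the gas phase in the series.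

What else can we set beside the barriers? Let us take the reaction energy, member by member. For the phenyl ester we have a reaction energy for the phenyl member of -8.4 kcal/mol in electronic energy between the separate, relaxed molecules of the two sides at ωB97M-V/def2-TZVP//B3LYP-D3(BJ)/def2-SVP in the gas phase. The cyanomethyl ester closes its ring with a reaction energy for the cyanomethyl member of -6.7 kcal/mol in electronic energy between the separate, relaxed molecules of the two sides at ωB97M-V/def2-TZVP//B3LYP-D3(BJ)/def2-SVP in the gas phase. Ring closure in the isopropyl ester comes with a reaction energy for the isopropyl member of -8.2 kcal/mol in electronic energy between the separate, relaxed molecules of the two sides at ωB97M-V/def2-TZVP//B3LYP-D3(BJ)/def2-SVP in the gas phase. Turning to the allyl ester, we find a reaction energy for the allyl member of -8.4 kcal/mol in electronic energy between the separate, relaxed molecules of the two sides at ωB97M-V/def2-TZVP//B3LYP-D3(BJ)/def2-SVP in the gas phase. The benzyl ester completes the set with a reaction energy for the benzyl member of -7.7 kcal/mol in electronic energy between the separate, relaxed molecules of the two sides at ωB97M-V/def2-TZVP//B3LYP-D3(BJ)/def2-SVP in the gas phase.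

Our next quantity needs a definition: bond orders are Wiberg bond orders in the IAO basis, at B3LYP-D3(BJ)/def2-SVP. With that on the board, we look at the saddle points themselves, and the transition state is central in all five members. For the phenyl ester, the two forming bonds have made 44% of their change in bond order on average at the transition state of the phenyl member. Moving to the cyanomethyl ester, the two forming bonds have made 44% of their change in bond order on average at the transition state of the cyanomethyl member. The three remaining members can go in one line: the two forming bonds have made 43% of their change in bond order on average at the transition state of the isopropyl member, the two forming bonds have made 43% of their change in bond order on average at the transition state of the allyl member, and the two forming bonds have made 43% of their change in bond order on average at the transition state of the benzyl member.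

The cyanomethyl ester deserves a closer look, bond by bond. Here O2-C5 has covered 45% of the way to its product bond order at the transition state of the cyanomethyl member, and N4-C8 has covered 43% of the way to its product bond order. At the transition state of the cyanomethyl member, O2-C5 and N4-C8 are about equally far along.

How evenly are the two new bonds being made in each member? The phenyl ester has a synchronicity of 0.99 at the transition state of the phenyl member, and the cyanomethyl ester has a synchronicity of 0.98 at the transition state of the cyanomethyl member. For the remaining three we write down a synchronicity of 1.00 at the transition state of the isopropyl member, a synchronicity of 1.00 at the transition state of the allyl member, and a synchronicity of 0.99 at the transition state of the benzyl member.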